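The bonds to be made and broken are read from the reaction as drawn, `c1ccc([N-:8][N+:7]#[CH:6])cc1.C[CH:2]=[O:5]>>C[C@@H:2]1[N:8](c2ccccc2)[N:7]=[CH:6][O:5]1`. Two bonds form, C6-O5 and N8-C2, and each joins an atom of one molecule to an atom of the other. No bond breaks outright: the atoms of C6-N7 and of O5-C2 remain bonded in the product, yet C6-N7 drops to a double bond and O5-C2 drops to a single bond. N7-N8 is drawn as a single bond on both sides of the arrow. The step drawn here, read from left to right, is a 1,3-dipolar cycloaddition of a nitrile imine to a carbonyl group.

In the nitrile imine `c1ccc([N-:8][N+:7]#[CH:6])cc1` the atoms C6, N7 and N8 form a chain. C6 is the terminal carbon: it carries one hydrogen and no other substituent, and a triple bond joins it to N7. N7 bears the formal positive charge and has no substituent of its own. N8 bears the formal negative charge and carries the phenyl group, attached through one ring carbon. The carbonyl partner `C[CH:2]=[O:5]` is acetaldehyde: C2 carries a methyl group and one hydrogen, and a double bond joins it to O5, which bears nothing further. The phenyl group on N8 and the methyl group on C2 are thus the only carbon groups at the reacting atoms.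

The new bonds link the two ends of the chain to the two carbonyl atoms. C6 pairs with O5, and N8 pairs with C2, so the nitrogen with the phenyl group becomes attached to the carbon with the methyl group. At the saddle point the reacting atoms C2, O5, C6, N7 and N8 form a ring of five atoms.

The product `C[C@@H:2]1[N:8](c2ccccc2)[N:7]=[CH:6][O:5]1` is a neutral ring of five atoms, in the sequence C2, N8, N7, C6, O5, and the formal charges drawn on the nitrile imine are gone. In it C2 is a saturated carbon with four different neighbours: the methyl group, a hydrogen, N8 and O5. It is drawn as a stereocentre. N8 has three single bonds, to C2, to N7 and to the phenyl group. C6 keeps its hydrogen and stands between O5 and N7, with a single bond to O5 and a double bond to N7. The methyl and phenyl groups thus stand on neighbouring ring atoms, C2 and N8.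

Energies are electronic, at B3LYP-D3(BJ)/def2-SVP in the gas phase, counted from the complex of the two partners; how far a bond has come means the share made of its change in Wiberg bond order between the path's two ends. The step has a barrier of 9.1 kcal/mol and a reaction energy of -46.4 kcal/mol. The saddle point has C6-O5 at 2.05 Å (bond order 0.27) and N8-C2 at 2.23 Å (bond order 0.26). On the mean the two forming bonds have come 25% of their way at the saddle point; the 54 steps of its class computed alike show a median of 26%, eight of ten between 25% and 29%: this step lies at the lower edge of that span, within a point of its end. Of these steps the half with a reaction energy of -42.9 kcal/mol or under has its saddle points at a median of 26%, the other half at 27%: within a point of each other: in this class the two halves do not part; this step is of the more downhill half. Its class beside two others computed alike, in the order of their median reaction energies; each gives that median and the median of how far the bonds have come at the saddle points: this step's class, 54 steps: -42.9 kcal/mol, 26%; a Diels-Alder reaction of a 2-pyrone with an alkyne, 157 steps: -31.9 kcal/mol, 33%; a Chugaev elimination, 110 steps: +5.0 kcal/mol, 46%. In this step's class the bonds have come within 3 points of the class's median in eight of ten or more of the steps: so much to allow for on a next step of the class.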